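Groups at the reacting atoms, straight off the drawing of `C/[CH:6]=[C:8](\C)[C:1](N)=[C:4](N)N>>C[CH:6]1[C:4](N)(N)[C:1](N)=[C:8]1C`: C4 carries two amino groups, C1 one amino group, C8 a methyl group, and C6 a methyl group and one hydrogen. This step is classed by the bonds that change in it: a carbon-carbon bond forms, a carbon-carbon single bond becomes a double bond and two carbon-carbon double bonds become single bonds; the other members are steps that start from one molecule, taken from a public data set and computed anew, that share this pattern. In the steps of one class the same bonds change and the same ones share an atom; the members have at most 10 non-hydrogen atoms.

The reactant is an open-chain diene: four carbons in a row, C6, C8, C1, C4, with double bonds at C8-C6 and C1-C4 and a single bond at C1-C8. Across the C8-C6 double bond, the two methyl groups are drawn cis. The new bond C4-C6 forms between the two ends of that chain. C1-C4 drops to a single bond, C8-C6 drops to a single bond, and C1-C8 rises to a double bond, in the same step. The product is a cyclobutene, a four-membered carbon ring that the open chain lacks: C4 is a saturated ring carbon with two amino groups, C6 a saturated ring carbon with a methyl group and a hydrogen, C1 an alkene carbon with an amino group, and C8 an alkene carbon with a methyl group.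

Both barriers are electronic energies in the gas phase, counted from the minimum at the reactant end of the path, on geometries from B3LYP-D3(BJ)/def2-SVP. At M06-2X/def2-TZVP this step's barrier is 37.6 kcal/mol, at ωB97M-V/def2-TZVP 36.4 kcal/mol: a move by -1.2 kcal/mol. Its class, 388 steps computed alike, has a median of -1.5 kcal/mol for that change, with eight of ten from -1.9 kcal/mol to -1.1 kcal/mol: this step lies inside that span. For a next step of this class computed alike, add the class's median to its barrier at M06-2X/def2-TZVP and allow 0.4 kcal/mol either way for the barrier at ωB97M-V/def2-TZVP: it held in eight of ten or more of these steps. With nothing added this step's barriers at M06-2X/def2-TZVP and at ωB97M-V/def2-TZVP lie 1.2 kcal/mol apart; with the median added the sum reads 36.1 kcal/mol and misses by 0.3 kcal/mol: within the allowance. This step is itself among the 388 steps counted.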